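`C=C/[CH:6]=[N+:4](/C)[CH2-:3].Cl[C:1]#[CH:5]>>C=C[C@H:6]1[N:4](C)[CH2:3][C:1](Cl)=[CH:5]1`

`C=C/[CH:6]=[N+:4](/C)[CH2-:3].CO[C:1]#[CH:5]>>C=C[C@H:6]1[N:4](C)[CH2:3][C:1](OC)=[CH:5]1`

One class holds both reactions shown: taken from left to right as drawn, either one is a 1,3-dipolar cycloaddition of an azomethine ylide to an alkyne.

A single group separates the two reactions: the chloro member has a chlorine atom on C1, and the methoxy member has a methoxy group there, bonded to C1 through its oxygen. The left-hand side of each reaction holds two molecules. Both members share the azomethine ylide, which has a formal positive charge on N4, a formal negative charge on the methylene carbon C3, and a double bond between N4 and C6; a vinyl group stands on C6 and a methyl group on N4. The second molecule is a terminal alkyne, with a triple bond between C1 and C5 and a hydrogen on C5. The right-hand side of each reaction holds one uncharged molecule, with a ring of five atoms: C6, N4, C3, C1 and C5. This ring has two bonds that the left-hand side lacks: C6-C5 and C3-C1 form. No bond is gone: C6-N4 drops to a single bond and C5-C1 drops to a double bond. The changed group sits directly on C1, an atom whose bonds change, on both sides of the reaction: on the left at one end of the triple bond, on the right on the ring's double bond, with C3 as the new neighbour of C1.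

Structures are not part of the comparison: reactants and products are those optimised at B3LYP-D3(BJ)/def2-SVP for both levels; what is compared throughout is the electronic reaction energy in the gas phase; reaction energies are ranked with their signs, the more negative being the lower, and not ranked at 1.0 kcal/mol or less apart; right-hand side less left-hand side, taken between the separate, relaxed molecules of the two sides: that is either member's reaction energy.

The chloro member has a reaction energy of -84.6 kcal/mol at B3LYP-D3(BJ)/def2-SVP, the methoxy member one of -87.5 kcal/mol: a difference of 2.9 kcal/mol, and the methoxy member lies lower.

Taken at B3LYP-D3(BJ)/def2-TZVP, the reaction energy is -78.2 kcal/mol in the chloro member's case and -80.6 kcal/mol in the methoxy member's: the methoxy member is lower in reaction energy by 2.4 kcal/mol.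

On paper, the methoxy member's reaction forwards and the chloro member's backwards add up to an exchange, whose energy is the methoxy member's reaction energy less the chloro member's.

As the level changes, the chloro member's reaction energy shifts by +6.4 kcal/mol, the methoxy member's by +6.9 kcal/mol; the difference reads -2.9 kcal/mol at B3LYP-D3(BJ)/def2-SVP and -2.4 kcal/mol at B3LYP-D3(BJ)/def2-TZVP and so changes by 0.5 kcal/mol.

For 876 counted pairs from 582 reactions of the class, a reaction energy shifts by 7.4 kcal/mol in the median, a difference by 0.4 kcal/mol (sizes only); eight in ten differences change by 0.9 kcal/mol at most; 763 pairs can be ranked at B3LYP-D3(BJ)/def2-SVP, and at B3LYP-D3(BJ)/def2-TZVP the ranking is unchanged in 738, reversed in none and lost, as too close, in 25; this pair is one of the pairs counted for the class.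

On a further pair from this class, estimate the difference at B3LYP-D3(BJ)/def2-TZVP by the one at B3LYP-D3(BJ)/def2-SVP; eight times out of ten the two lie within 0.9 kcal/mol; of the 763 ranked pairs the ranking survives in 738; a difference changes by 0.4 kcal/mol in the median, a reaction energy on its own shifts by 7.4 kcal/mol: at least twice as much; the accuracy of either level is not what these counts test.

This pair's own difference changes by 0.5 kcal/mol between the two settings, within the rule's 0.9 kcal/mol; and the methoxy member keeps the lower reaction energy from B3LYP-D3(BJ)/def2-SVP to B3LYP-D3(BJ)/def2-TZVP.

How often such an estimate holds was counted on some computed cases of the class; for further cases it may hold less often.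

B3LYP-D3(BJ)/def2-TZVP puts the reaction energies too high: on the same geometries ωB97M-V/def2-TZVP gives -90.0 kcal/mol for the chloro member and -93.3 kcal/mol for the methoxy member.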